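In `C[SiH:3](C)[O:1]/[CH:4]=[CH:2]\[CH:9]=[N:6]\c1ccccc1>>C[SiH:3](C)[N:6](c1ccccc1)/[CH:9]=[CH:2]\[CH:4]=[O:1]`, which bonds have to be made, and which have to be broken?

N6-Si3 is the bond to be made, and O1-Si3 is the bond to be broken. As drawn, from left to right, this step is a 1,5-shift of a silyl group from oxygen to nitrogen. Take the left side of the arrow. The reactant is an open chain of five heavy atoms, O1, C4, C2, C9 and N6, with N6 at the fifth position counted from O1. It holds a carbon-carbon double bond between C4 and C2 and a carbon-nitrogen double bond between C9 and N6. O1 is the oxygen of a silyl enol ether, bonded to C4 and to Si3. N6 is an imine nitrogen that bears a phenyl group. As drawn, O1 and C9 stand cis on the carbon-carbon double bond. Si3 bears two methyl groups and one hydrogen. On the right side, the product is an aldehyde at C4 and an enamine at N6, where the nitrogen is bonded to C9, to Si3 and to its phenyl group. In this product, C4-O1 rises to a double bond, C2-C4 drops to a single bond, C9-C2 rises to a double bond and N6-C9 drops to a single bond. As drawn, N6 and C4 stand cis on the carbon-carbon double bond of the product. Neither molecule carries a formal charge.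

The geometries, the harmonic frequencies and the energies all come from one level, B3LYP-D3(BJ)/def2-SVP in the gas phase; the two reaction energies told here are taken between the reactant and the product, each at its lowest located minimum, as the product side's energy less the reactant side's; throughout this class one molecule becomes another. In electronic energy the reaction energy is 1.7 kcal/mol, with zero-point energy 2.1 kcal/mol: this step's correction comes to +0.4 kcal/mol. The correction is a change in zero-point energy, the energy that every vibration keeps even at absolute zero: no molecule is gained or lost here, so the correction reflects stiffer or softer vibrations, not more or fewer of them. Leaving the class aside and counting all 14,077 computed steps in which one molecule becomes another, none larger than 26 non-hydrogen atoms, 0.0 kcal/mol is the median correction, and from -0.9 kcal/mol to +1.8 kcal/mol lie four in five; where no class is known, nothing is added to the electronic reaction energy; keep a margin of 1.8 kcal/mol. Narrowed to this class (66 counted steps) the median correction is +0.7 kcal/mol and four in five fall between +0.3 kcal/mol and +1.0 kcal/mol; this step lies inside that range. With the class known, add 0.7 kcal/mol to a further step's electronic reaction energy to get the one with zero-point energy, with a margin of 0.4 kcal/mol (how far that range reaches from its median); what the margin covers is the correction's spread, not the error of a reaction energy. This step by the coarser rule: 1.7 kcal/mol unchanged, against 2.1 kcal/mol from the calculation, a gap of 0.4 kcal/mol, inside that rule's margin of 1.8 kcal/mol. Worked with the class's median, 1.7 kcal/mol plus 0.7 kcal/mol comes to 2.4 kcal/mol, 0.3 kcal/mol from the computed 2.1 kcal/mol, inside the class's margin of 0.4 kcal/mol; of the two the class's rule lands nearer.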